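In `CCO[C:6](=[CH2:8])[CH2:9][Se@:5](C)=[O:7]>>CCO[C:6]([CH2:8][O:7][Se:5]C)=[CH2:9]`, the bond to be made is C8-O7 and the bond to be broken is C9-Se5. The step drawn here, read from left to right, is a [2,3]-sigmatropic rearrangement of an allylic sulfoxide or selenoxide (the Mislow-Evans type). The reactant `[CH2:8]=[C:6]([CH2:9][Se@:5](C)=[O:7])OCC` is a selenoxide: Se5 carries a methyl group, the doubly bonded O7 and the methylene carbon C9, and it is a stereocentre as drawn. C9 is joined to C6, which bears an ethoxy group and is doubly bonded to the terminal methylene carbon C8. The product `[CH2:9]=[C:6]([CH2:8][O:7][Se:5]C)OCC` is an allylic selenenate ester, in which Se5 has the methyl group and O7 as its two partners and is no stereocentre. C6-C9 rises to a double bond, C8-C6 drops to a single bond, and Se5-O7 drops to a single bond. At the saddle point Se5, O7, C8, C6 and C9 form a ring of five atoms. The structures are the gas-phase ones throughout, and a solvent model is laid on them in single-point calculations; all barriers rest on electronic energies from B3LYP-D3(BJ)/def2-SVP; as its zero a barrier has the reactant at its lowest located minimum. This step's barrier stands at 13.6 kcal/mol in the gas phase and at 16.3 kcal/mol in a conductor-like polarizable continuum model of acetonitrile: the change of medium shifts the barrier by +2.7 kcal/mol. Among the steps counted for the class, 157 in all, the same change of medium shifts the barrier by +2.8 kcal/mol in the median, and by +1.9 kcal/mol to +3.4 kcal/mol in eight of ten; this step, itself counted, lies within that span. As for a further step of this class, the barrier in the gas phase plus 2.8 kcal/mol serves as the estimate of the one in the conductor-like model of acetonitrile, the margin being 0.9 kcal/mol, the farthest that the span runs from its median; such a margin leaves the continuum model's own error aside. This step's barrier by the rule is 13.6 kcal/mol plus 2.8 kcal/mol, which is 16.4 kcal/mol, and the calculation in the conductor-like model of acetonitrile has 16.3 kcal/mol; the two lie 0.1 kcal/mol apart, inside the margin; had nothing been added, 2.7 kcal/mol would lie between the two. With the geometries unchanged, a better level, ωB97M-V/def2-TZVP, gives this step a gas-phase barrier of 23.3 kcal/mol.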